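Exam question: for the step below, how high is the barrier, and how far does that number differ from level to level?

The reactant `C[Si](C)(C)C[C:5]1=[C:8](C)[C:1](=[O:4])[C:9](=[O:7])[O:10]1` is a ring of five atoms: O10, C5, C8, C1 and C9. C5 carries the trimethylsilylmethyl group and is double-bonded to C8, which carries a methyl group. Next to C8 stands C1, a carbonyl carbon bearing O4. Next to C1 stands C9, a second carbonyl carbon bearing O7, and C9 is also bonded to the ring oxygen O10. So two carbonyl groups sit side by side in the ring, and the silicon sits one methylene group away from C5.

The step as drawn is `C[Si](C)(C)C[C:5]1=[C:8](C)[C:1](=[O:4])[C:9](=[O:7])[O:10]1>>C[Si](C)(C)C[C:5]([C:8](C)=[C:1]=[O:4])=[O:10].[C-:9]#[O+:7]`.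

As drawn, from left to right, this step is a loss of carbon monoxide from a furan-2,3-dione to an alpha-oxoketene.

Reading the two sides atom by atom, O10-C9 breaks and C9-C1 breaks. These are two bonds of the ring, so the ring opens, and C9 leaves with O7 as a separate molecule. In the open chain, O10-C5 rises to a double bond, C8-C5 drops to a single bond and C1-C8 rises to a double bond, while in the departing carbon monoxide C9-O7 rises to a triple bond. C1 keeps O4, and C8, C1 and O4 make up the cumulated end of the product.

How high is the saddle point that carries these changes? And how much does its height depend on the level at which the energy is taken? The saddle point and the minima on both sides were optimised at B3LYP-D3(BJ)/def2-SVP, and every other level here is a single point on those geometries.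

As for the energies, what follows is electronic energy at B3LYP-D3(BJ)/def2-SVP in the gas phase wherever nothing else is named, with each barrier counted from the reactant at its lowest located minimum.

The first single point swaps the basis set: going from B3LYP-D3(BJ)/def2-SVP to B3LYP-D3(BJ)/def2-TZVP//B3LYP-D3(BJ)/def2-SVP, in electronic energy in the gas phase, lowers the barrier, counted from the reactant at its lowest located minimum, by 3.4 kcal/mol. The second swaps both the functional and the basis set: going from B3LYP-D3(BJ)/def2-SVP to M06-2X/6-31G(d)//B3LYP-D3(BJ)/def2-SVP, in electronic energy in the gas phase, raises the barrier, counted from the reactant at its lowest located minimum, by 1.6 kcal/mol. The third keeps the basis set of the geometry and swaps the functional: going from B3LYP-D3(BJ)/def2-SVP to ωB97X-D/def2-SVP//B3LYP-D3(BJ)/def2-SVP, in electronic energy in the gas phase, raises the barrier, counted from the reactant at its lowest located minimum, by 5.3 kcal/mol.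

What, then, is the barrier at each level? In the calculation, the barrier in electronic energy above the reactant at its lowest located minimum in the gas phase, always with the saddle point and the minima on both sides as optimised at B3LYP-D3(BJ)/def2-SVP, comes to 32.4 kcal/mol at B3LYP-D3(BJ)/def2-SVP, 29.0 kcal/mol at B3LYP-D3(BJ)/def2-TZVP, 34.0 kcal/mol at M06-2X/6-31G(d) and 37.7 kcal/mol at ωB97X-D/def2-SVP.

Now the reaction energies, in the same order of levels. The step carries a reaction energy in electronic energy between the separate, relaxed molecules of the two sides at B3LYP-D3(BJ)/def2-SVP in the gas phase that comes to 23.6 kcal/mol. Beside it stands a reaction energy in electronic energy between the separate, relaxed molecules of the two sides at B3LYP-D3(BJ)/def2-TZVP//B3LYP-D3(BJ)/def2-SVP in the gas phase that comes to 16.8 kcal/mol. Then comes a reaction energy in electronic energy between the separate, relaxed molecules of the two sides at M06-2X/6-31G(d)//B3LYP-D3(BJ)/def2-SVP in the gas phase that comes to 21.6 kcal/mol. The last entry is a reaction energy in electronic energy between the separate, relaxed molecules of the two sides at ωB97X-D/def2-SVP//B3LYP-D3(BJ)/def2-SVP in the gas phase that comes to 25.5 kcal/mol.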